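In `[H]/N=[CH:4]\[N:1](C)[C:5](N)=[C:2](C)C>>[H]/N=[CH:4]\[C:2](C)(C)/[C:5](N)=[N:1]/C`, the bond that has to be made is C2-C4 and the bond that has to be broken is N1-C4. The steps classed with this one are steps that start from one molecule, taken from two public data sets and computed anew; they share one pattern of bonds with it: a carbon-carbon bond forms, a carbon-nitrogen bond breaks, a carbon-nitrogen single bond becomes a double bond and a carbon-carbon double bond becomes a single bond. Membership goes by the changing bonds and by which of them share an atom, not by what else the molecule bears; the largest member has 10 non-hydrogen atoms. The reactant is an open chain built around N1, a nitrogen with three carbon neighbours: a methyl group, C4 and C5. C4 bears one hydrogen and a double bond to a nitrogen that carries a hydrogen of its own, so that this nitrogen, C4 and N1 make up an amidine unit. C5 bears an amino group and a double bond to C2, and C2 carries two methyl groups. At the saddle point the reacting atoms N1, C5, C2 and C4 form a ring of four atoms. In the same step N1-C5 rises to a double bond and C5-C2 drops to a single bond. The product is an open chain with C2 at its centre, a carbon whose four neighbours are C4, C5 and two methyl carbons. N1 now has two neighbours, its methyl group and C5. The amidine unit now lies at C5, between the amino group and N1, and C4 is an imine carbon bound to C2. B3LYP-D3(BJ)/def2-SVP, gas phase, for energies, geometries and harmonic frequencies alike; in this class one molecule passes through the saddle point, and both barriers count from the minimum at the reactant end of the path. Vibrations keep half a quantum each even at absolute zero: the zero-point energy; its change on the way to the saddle point goes into the barrier. This step's barrier: 47.8 kcal/mol in electronic energy, 45.5 kcal/mol with zero-point energy; the correction is -2.3 kcal/mol. 194 of this class's steps give a median correction of -2.3 kcal/mol; their middle four fifths span -3.1 kcal/mol to -1.6 kcal/mol; the step told here lies inside that range. An estimate for a further step of the class: its electronic barrier with 2.3 kcal/mol taken off, give or take 0.8 kcal/mol; at least four counted steps in five bear that out. Here: 45.5 kcal/mol with the median correction, 45.5 kcal/mol by the calculation: 0.0 kcal/mol apart, inside the margin.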